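`CC[C:4]1=[CH:7][CH:2]=[CH:1]C1.N#C[C:9]#[C:3]C#N`

At the saddle point the reacting atoms form a ring of six: C4, C7, C2, C1, C3 and C9. Four of them come from the diene `CCC1=CC=CC1`, written with labels as `CC[C:4]1=[CH:7][CH:2]=[CH:1]C1`. The other two are the alkyne carbons of `N#CC#CC#N`, with labels `N#C[C:9]#[C:3]C#N`, and each of them bears a cyano group.

What must happen within that ring? C4, which carries the ethyl group, is one end of the diene, and C1 is the other end. C4-C9 forms and C1-C3 forms. Inside the diene, C4-C7 drops to a single bond, C2-C1 drops to a single bond, and C7-C2 rises to a double bond. C9-C3, drawn triple in the alkyne, is drawn double in the product `CC[C@:4]12[CH:7]=[CH:2][C@H:1](C1)[C:3](C#N)=[C:9]2C#N`. The methylene group that joined C4 and C1 in the diene becomes the bridge of a bicyclic skeleton.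

Where do the geometries come from? The saddle point and the minima on both sides were optimised once, and every other level is a single point on those structures. For the energies, the level is B3LYP-D3(BJ)/def2-SVP in the gas phase and the energies are given in electronic energy, unless something else is named; a barrier is counted from the separated molecules.

How high is the barrier at the level of the geometries, and what does each of the other four levels make of it? For this saddle point, with the saddle point and the minima on both sides kept as optimised at B3LYP-D3(BJ)/def2-SVP, the barrier in electronic energy above the separated molecules in the gas phase comes to 4.3 kcal/mol at B3LYP-D3(BJ)/def2-SVP, 12.6 kcal/mol at B3LYP/6-31G(d), 8.9 kcal/mol at M06-2X/def2-TZVP, 8.0 kcal/mol at ωB97X-D/def2-SVP and 10.2 kcal/mol at ωB97X-D/def2-TZVP.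

What does the addition release? At the level of the geometries the calculation finds a reaction energy of -40.6 kcal/mol in electronic energy between the separate, relaxed molecules of the two sides at B3LYP-D3(BJ)/def2-SVP in the gas phase. The single point with the second level yields a reaction energy of -32.0 kcal/mol in electronic energy between the separate, relaxed molecules of the two sides at B3LYP/6-31G(d)//B3LYP-D3(BJ)/def2-SVP in the gas phase. Next comes a reaction energy of -40.8 kcal/mol in electronic energy between the separate, relaxed molecules of the two sides at M06-2X/def2-TZVP//B3LYP-D3(BJ)/def2-SVP in the gas phase. The remaining two levels share a name and differ in basis set; one has a reaction energy of -48.5 kcal/mol in electronic energy between the separate, relaxed molecules of the two sides at ωB97X-D/def2-SVP//B3LYP-D3(BJ)/def2-SVP in the gas phase. The other has a reaction energy of -43.6 kcal/mol in electronic energy between the separate, relaxed molecules of the two sides at ωB97X-D/def2-TZVP//B3LYP-D3(BJ)/def2-SVP in the gas phase.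

How does each barrier stand against that of the geometries' own level? Taking the levels in the same order, going from B3LYP-D3(BJ)/def2-SVP to B3LYP/6-31G(d)//B3LYP-D3(BJ)/def2-SVP, in electronic energy in the gas phase, raises the barrier, counted from the separated molecules, by 8.2 kcal/mol. Going from B3LYP-D3(BJ)/def2-SVP to M06-2X/def2-TZVP//B3LYP-D3(BJ)/def2-SVP, in electronic energy in the gas phase, raises the barrier, counted from the separated molecules, by 4.6 kcal/mol. Going from B3LYP-D3(BJ)/def2-SVP to ωB97X-D/def2-SVP//B3LYP-D3(BJ)/def2-SVP, in electronic energy in the gas phase, raises the barrier, counted from the separated molecules, by 3.7 kcal/mol. Going from B3LYP-D3(BJ)/def2-SVP to ωB97X-D/def2-TZVP//B3LYP-D3(BJ)/def2-SVP, in electronic energy in the gas phase, raises the barrier, counted from the separated molecules, by 5.9 kcal/mol.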